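Picture what the forecaster had in front of it: the drawn structures, the bonds that change, and the question being asked. It had no number from the calculation. You get the same drawing: `Clc1ccc(cc1)Oc1ccc(S(=O)(Cn2ccc[c:1]([O-:6])c2=O)=O)cc1.[Cl:2][CH2:4]C(=O)NC>>c1[c:1](c(=O)n(cc1)CS(=O)(c1ccc(Oc2ccc(cc2)Cl)cc1)=O)[O:6][CH2:4]C(=O)NC.[Cl-:2]`. The change drawn is an SN2 attack on an alkyl halide by an aryloxide.

What can you read off the drawing? The substrate has a six-membered ring that holds a nitrogen and a ring carbonyl. O6 sits on C1 and carries the negative charge, and C1 is the ring atom next to the carbonyl carbon. The chloroacetamide has C4 between its amide carbonyl and Cl2. O6-C4 forms and C4-Cl2 breaks, and chloride is the second product.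

What would you reason from that alone? The forecaster pictured O6 attacking C4 opposite the departing chloride. The forecaster reasoned that the charge on the oxygen would spread into the ring. It judged the oxygen a moderately strong nucleophile. The forecaster thought the amide carbonyl next to C4 would help the attack.

How high should the barrier be? The forecaster reasoned that attraction between the charge and the dipole of the partner would pull the electronic energy of the transition state to about that of the isolated molecules. It reasoned that joining two molecules into one would cost free energy through lost translational and rotational entropy. The forecaster concluded that this cost would make up the free energy barrier.

And the two bond lengths? The forecaster expected a fairly central transition state from a moderate nucleophile. It guessed a stretched C4-Cl2 bond and a forming O6-C4 bond to match.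

Now you can open the calculation. Both energies and geometries come from OrbMol v2, which is a neural network potential. The scale is gas-phase free energy (1 atm, 298 K, Grimme's treatment of low modes), from the isolated molecules, unless noted.

How high is the climb, then? The calculation returns a barrier of 19.9 kcal/mol. The blind guess of 11.0 kcal/mol for the barrier lies 8.9 kcal/mol under the calculated value. The path started from a single starting conformer.

What about the two sides of the equation? The drawn step carries a reaction energy of 12.4 kcal/mol between the separated, relaxed molecules of both sides.

Now look at the bonds at the saddle point. The charges and the Wiberg bond orders are those of GFN2-xTB. There you find O6-C4 with a bond order of 0.37 in the transition state, C4-Cl2 with a bond order of 0.44 and C1-O6 with a bond order of 1.30.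

What about the new bond? The computed saddle point has O6-C4 at 1.97 Å at the saddle. The guess of 1.98 Å for O6-C4 is 0.01 Å longer than the calculated value. The product has an O6-C4 distance of 1.44 Å at the product end.

And the bond that breaks? The reactant has a C4-Cl2 separation of 1.79 Å at the reactant end. The saddle point has a C4-Cl2 length of 2.29 Å at the saddle point. The guess of 2.17 Å for C4-Cl2 is 0.12 Å shorter than the calculated value. The potential imitates ωB97M-V/def2-TZVPD. The uphill reaction energy belongs to the gas phase, where nothing solvates the small halide ion; in a polar solvent such an alkylation as a rule runs downhill.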